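On seeing these structures the forecaster thought of the charges on the substrate: `c1[nH:1][c:2](=[O:9])ccc1.CC(C)(C)O[C@@:11](Oc1ccccc1)([N@H+:6]1C[C@H]2C[C@]1(COc1cccnc1)C2)[O-:10]>>[OH:10][C@:11]([N:6]1C[C@H]2C[C@@]1(C2)COc1cccnc1)(OC(C)(C)C)Oc1ccccc1.c1c[n:1][c:2](cc1)[OH:9]`.

The step is a proton relay through 2-pyridone that turns a zwitterionic tetrahedral adduct into the neutral form.

What does the drawing itself say? In the substrate, N6 carries H6 and a formal positive charge, and O10 on C11 carries a formal negative charge. In the pyridone, N1 carries H1 and C2 carries O9. Between the two sides, the bonds O10-H1 and H6-O9 form, while N6-H6 and N1-H1 break. In the products, N6 bears no charge and O9 bears the former H6.

How high should the barrier be? The forecaster reasoned that a charge-separated adduct in the gas phase would be very high in energy. It expected the alkoxide to be a very strong base and the ammonium to be a good acid. The forecaster argued that neutralising the charges should release far more energy than tautomerising the pyridone would cost. The forecaster concluded that the step should be strongly downhill, and it expected the barrier to go with that driving force. The forecaster assumed that the partners would need only slight reorganisation, and it expected the barrier to come from moving the protons.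

What should the saddle point look like? The forecaster reasoned that the alkoxide would be the strongest base present, and it expected N1-H1 to be clearly stretched beyond its normal value. The forecaster thought that this stretching would make O9 basic enough to pull on H6. The forecaster judged that H6 would stay closer to N6 than to O9, and it pictured H6-O9 as a bond only partly formed.

The neural network potential OrbMol v2 provided energies and geometries. Barriers count from the minimum on the reactant side, as gas-phase electronic energy; in that minimum the molecules lie together as one complex.

How high is the step, then? The step comes with a reaction energy of 0.9 kcal/mol between the minima at either end, where the products remain together as one complex. At this level and between these minima, the step is nearly thermoneutral, not strongly downhill as the forecaster expected. The climb comes out as a barrier of 6.6 kcal/mol. The blind guess of 2.5 kcal/mol for the barrier was 4.1 kcal/mol too low. The start is one located arrangement of the partners, in one conformer, which need not be the lowest.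

GFN2-xTB supplied the Wiberg bond orders. How far have the bonds changed at the transition state? Around H1 the calculation shows a bond order of 0.64 for O10-H1 at the saddle point and a bond order of 0.21 for N1-H1. Around H6 it has a bond order of 0.59 for N6-H6 and a bond order of 0.29 for H6-O9. For the carbon-oxygen bonds the calculation yields a bond order of 1.08 for C11-O10 and a bond order of 1.32 for O9-C2.

Now the lengths around H1. On the two sides of the drawing stand N1-H1 measuring 1.04 Å at the path's start and O10-H1 measuring 1.00 Å at the end of the path. H1 sits between O10-H1 measuring 1.06 Å in the transition structure and N1-H1 measuring 1.51 Å at the saddle. The forecast of 1.30 Å for N1-H1 proved 0.21 Å too short.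

And the lengths around H6? On the two sides of the drawing stand N6-H6 measuring 1.04 Å at the path's start and H6-O9 measuring 1.00 Å at the path's product end. H6 has N6-H6 of length 1.16 Å in the transition state on one side and H6-O9 measuring 1.36 Å in the transition structure on the other. The forecast of 1.45 Å for H6-O9 ended up 0.09 Å too long. The potential was trained to match ωB97M-V/def2-TZVPD. The energy of the saddle point was lowered by three tenths of a kcal/mol, to agree with DFT on steps of this kind. Zero-point energy is not part of the electronic energies, while a hydrogen moves in this step.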